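The forecaster pictured a single cyclic event in `O=C[CH:3]([OH:1])[CH:9]=[O:6]`, in which the hydroxyl hydrogen and the formyl hydrogen would be handed to each other. The drawn structures fix what has to happen. H1 sits on O1, O1 sits on C3, C3 carries the formyl carbon C9, and C9 carries H9. The products are `[H][H]`, `[C-:9]#[O+:6]` and `O=C[CH:3]=[O:1]`. H1-H9 forms. O1-H1 breaks, C9-H9 breaks and C3-C9 breaks. O1-C3 rises to a double bond. The atoms H1, O1, C3, C9 and H9 make up a ring of five at the saddle point, and O6 stands outside that ring.

The forecaster reasoned that such an extrusion would demand a great deal of electronic reorganisation within one step. It reasoned that the bonds from oxygen and from carbon to hydrogen would have to be given up to a large extent before the new contact between the two hydrogens could pay anything back. The bond between the two carbons was expected to stretch enough for the leaving fragment to relax toward its triple bond. The forecaster thought that the neighbouring formyl group on C3 would help the developing carbonyl through conjugation, but it judged that nothing would reduce the intrinsic cost by much. A barrier above those of ordinary ene-type hydrogen transfers was therefore expected. For the geometry, the forecaster expected a bond between the hydrogens that would be partly made and still stretched relative to the free molecule. The bond from oxygen to hydrogen should, in the forecaster's view, be clearly elongated from its resting length. The forecaster argued that every bond change would be partly advanced, and it concluded that the saddle point should lie in the middle of the path.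

Now to the optimised structures, beginning with the pair of hydrogens. The saddle point has H1-H9 measuring 0.92 Å at the transition state, against H1-H9 measuring 0.76 Å at the product end of the path. The blind forecast of 1.05 Å for H1-H9 at the transition state was 0.13 Å too long, which counts as a hit. The hydroxyl bond starts with O1-H1 measuring 0.98 Å at the reactant end of the path and the saddle point shows O1-H1 measuring 1.34 Å at the transition state. On this length, the forecast of 1.30 Å for O1-H1 was 0.04 Å too short, which counts as a hit. The two remaining breaking bonds complete the ring, with C9-H9 measuring 1.65 Å and C3-C9 measuring 2.11 Å.

The height of the climb comes next, and it needs a convention: what follows is electronic energy at ωB97M-V/def2-TZVP on geometries from B3LYP-D3(BJ)/def2-SVP in the gas phase wherever nothing else is named, with each barrier counted from the minimum at the reactant end of the path. The calculation finds a barrier of 70.4 kcal/mol in electronic energy above the minimum at the reactant end of the path at ωB97M-V/def2-TZVP//B3LYP-D3(BJ)/def2-SVP in the gas phase. The blind forecast of 68.0 kcal/mol for the barrier in electronic energy above the minimum at the reactant end of the path at ωB97M-V/def2-TZVP//B3LYP-D3(BJ)/def2-SVP in the gas phase was 2.4 kcal/mol too low.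

The last question is where along the path the saddle point lies. For the electronic measures, the charges are IAO charges and the bond orders are of Wiberg's kind, in the IAO basis, at B3LYP-D3(BJ)/def2-SVP. By these measures, the four forming and breaking bonds have made 59% of their change in bond order on average at the transition state. As to its position, the blind forecast that the transition state would be central holds: the saddle point is central.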